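`CO[C:1]([CH:2]=[CH2:4])=[CH2:8].O=C[C:5](Br)=[CH2:7]`

Notes to self on the ring where everything happens: at the saddle point the reacting atoms C1, C2, C4, C5, C7 and C8 make a ring of six atoms, in the exo arrangement, with the diene part s-cis. The whole step is `CO[C:1]([CH:2]=[CH2:4])=[CH2:8].O=C[C:5](Br)=[CH2:7]>>CO[C:1]1=[CH:2][CH2:4][C@@:5](Br)(C=O)[CH2:7][CH2:8]1`.

Reading the drawn structures. The diene `CO[C:1]([CH:2]=[CH2:4])=[CH2:8]` carries its methoxy group on C1, and its two methylene ends are C4 and C8. The other molecule, `O=C[C:5](Br)=[CH2:7]`, has the bromine and the aldehyde group both on C5, with C7 as its methylene end. Two bonds form: C4-C5 is a new bond, and C8-C7 is a new bond. C2-C1 rises to a double bond. C4-C2 drops to a single bond, C1-C8 drops to a single bond, and C5-C7 drops to a single bond. In the product `COC1=CC[C@@](Br)(C=O)CC1` the bromine and the aldehyde group sit on one ring carbon, which is now a stereocentre, and the methoxy group sits on the remaining double bond.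

The saddle point and the minima on both sides were optimised at B3LYP-D3(BJ)/def2-SVP in the gas phase. Every other level here is a single point on those geometries.

Open questions for these notes. How high is the barrier at the geometry's own level? What does each of the other levels give for the same step? By how much does each differ from the geometry's own level, and which way?

Convention before any energy: barriers are counted from the separated molecules; unless something else is named they are given in electronic energy, in the gas phase, at B3LYP-D3(BJ)/def2-SVP.

For the climb at the geometry's own level I have a 7.0 kcal/mol barrier in electronic energy above the separated molecules at B3LYP-D3(BJ)/def2-SVP in the gas phase. Next in my order of levels stands a 16.3 kcal/mol barrier in electronic energy above the separated molecules at B3LYP/6-31G(d)//B3LYP-D3(BJ)/def2-SVP in the gas phase. Then comes a 10.5 kcal/mol barrier in electronic energy above the separated molecules at B3LYP-D3(BJ)/def2-TZVP//B3LYP-D3(BJ)/def2-SVP in the gas phase. The remaining one returns a 14.5 kcal/mol barrier in electronic energy above the separated molecules at M06-2X/def2-TZVP//B3LYP-D3(BJ)/def2-SVP in the gas phase.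

Reaction energies, same order of levels. The computed value to start with is a reaction energy in electronic energy between the separate, relaxed molecules of the two sides at B3LYP-D3(BJ)/def2-SVP in the gas phase that comes to -49.6 kcal/mol. The second entry is a reaction energy in electronic energy between the separate, relaxed molecules of the two sides at B3LYP/6-31G(d)//B3LYP-D3(BJ)/def2-SVP in the gas phase that comes to -41.2 kcal/mol. The third is a reaction energy in electronic energy between the separate, relaxed molecules of the two sides at B3LYP-D3(BJ)/def2-TZVP//B3LYP-D3(BJ)/def2-SVP in the gas phase that comes to -41.9 kcal/mol. The fourth is a reaction energy in electronic energy between the separate, relaxed molecules of the two sides at M06-2X/def2-TZVP//B3LYP-D3(BJ)/def2-SVP in the gas phase that comes to -47.9 kcal/mol.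

Now the shifts of the barrier, again in that order. Set against B3LYP-D3(BJ)/def2-SVP, B3LYP/6-31G(d)//B3LYP-D3(BJ)/def2-SVP raises the barrier, counted from the separated molecules, by 9.3 kcal/mol, both in electronic energy in the gas phase. Set against B3LYP-D3(BJ)/def2-SVP, B3LYP-D3(BJ)/def2-TZVP//B3LYP-D3(BJ)/def2-SVP raises the barrier, counted from the separated molecules, by 3.5 kcal/mol, both in electronic energy in the gas phase. Set against B3LYP-D3(BJ)/def2-SVP, M06-2X/def2-TZVP//B3LYP-D3(BJ)/def2-SVP raises the barrier, counted from the separated molecules, by 7.5 kcal/mol, both in electronic energy in the gas phase.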